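Two ethyl groups and a nitrogen sit on the sulfur, and an acyl group sits on that nitrogen: `CC[S:4]([CH2:3][CH3:7])=[N:8]C(=O)C(OC)OC>>[CH2:7]=[CH2:3].CC[S:4][NH:8]C(=O)C(OC)OC`. As drawn, from left to right, this step is a syn elimination of a sulfilimine over five centres, the nitrogen taking the beta hydrogen, giving an alkene and a sulfenamide. The reactant `CC[S:4]([CH2:3][CH3:7])=[N:8]C(=O)C(OC)OC` has its sulfur S4 joined by a double bond to the nitrogen N8. The acyl group on N8 starts with a carbonyl carbon, and the next carbon along carries two methoxy groups and one hydrogen. Of the two ethyl groups on S4, one is labelled: its methylene carbon C3 is bonded to S4, and its methyl carbon C7 bears the hydrogen H7. N8 has no hydrogen in the reactant. The bond H7-C7 breaks, the bond H7-N8 forms, and the bond C3-S4 breaks. C7-C3 rises to a double bond. One product is ethene, `[CH2:7]=[CH2:3]`, built from C3 and C7. The other is the sulfenamide `CC[S:4][NH:8]C(=O)C(OC)OC`, in which S4 now bears a single ethyl group and a single bond to nitrogen, and N8 now bears the former H7 beside its acyl group. One level throughout, B3LYP-D3(BJ)/def2-SVP, gas phase, geometries and harmonic frequencies included; in this class one molecule passes through the saddle point; each barrier is taken from the reactant at its lowest located minimum. No vibration is ever at rest; what all of them keep at absolute zero is the zero-point energy, and its change enters the barrier. This step's barrier goes from 22.7 kcal/mol in electronic energy to 19.3 kcal/mol with zero-point energy: by -3.4 kcal/mol. 95 steps counted for the class: a median correction of -3.7 kcal/mol, four in five between -3.9 kcal/mol and -3.5 kcal/mol; this step's correction lies over that range. On a further step of the class take 3.7 kcal/mol off the electronic barrier and keep a margin of 0.2 kcal/mol: that held in at least four of five counted steps. The rule's answer for this step is 19.0 kcal/mol, the calculated barrier 19.3 kcal/mol; they part by 0.3 kcal/mol: outside the margin. B3LYP-D3(BJ)/def2-SVP puts this step's electronic barrier too low: on the same geometries ωB97M-V/def2-TZVP gives 34.4 kcal/mol.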